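`CON(C)[CH2:8][N:2](C)[C:5](=O)O`

A: Start with the groups as drawn. C8 is a methylene carbon that carries H8, a second hydrogen, N2 and an amino nitrogen bearing a methyl group and a methoxy group. N2 carries a methyl group and C5, and C5 carries a carbonyl oxygen and a hydroxyl group. The reaction as drawn is `CON(C)[CH2:8][N:2](C)[C:5](=O)O>>CON(C)/[CH:8]=[N:2]/C.O=[CH:5]O`.

B: Which bonds have to change?

A: C8-H8 breaks, C5-H8 forms, N2-C5 breaks, and C8-N2 rises to a double bond. H8, C8, N2 and C5 form a ring of four atoms at the transition state.

B: What would one expect from the structures alone?

A: The methoxy-bearing nitrogen on C8 should help C8 shed a hydride. The forecaster reasoned that the four-centre hydrogen shift would remain costly all the same.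

B: And the sequence of the bonds?

A: The forecaster expected N2-C5 to lengthen before C5-H8 formed, because the lone pair of N2 would push into the developing C8-N2 double bond.

B: And the saddle point?

A: The forecaster judged that it would be central, since substantial bond reorganization should be done by then. A single transition state with no intermediate plateau should give a path of one stage.

B: Then let us follow the path. What are the conventions?

A: The level is B3LYP-D3(BJ)/def2-SVP in the gas phase and the energies are given in electronic energy, unless something else is named; a barrier is counted from the minimum at the reactant end of the path. By bond order is meant the Wiberg bond order in the IAO basis, by charge the IAO charge.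

B: Where do H8 and N2-C5 stand at the lowest point you can show me?

A: At 3% of the stretch of the path in which the bonds change the electronic energy at B3LYP-D3(BJ)/def2-SVP in the gas phase is 26.0 kcal/mol above the minimum at the reactant end of the path, with C5-H8 at 2.09 Å (bond order 0.01), C8-H8 at 1.13 Å (0.90), N2-C5 at 1.42 Å (1.02).

B: Where does the transition state lie?

A: The transition state lies at 39% of the stretch of the path in which the bonds change. The blind forecast that the transition state would be central holds: judged by how far the bond changes have come, the transition state is central.

B: How high does that saddle stand?

A: The calculation gives a barrier of 77.9 kcal/mol in electronic energy above the minimum at the reactant end of the path at B3LYP-D3(BJ)/def2-SVP in the gas phase. Beside it stands a barrier of 79.1 kcal/mol in electronic energy above the minimum at the reactant end of the path at ωB97M-V/def2-TZVP//B3LYP-D3(BJ)/def2-SVP in the gas phase. For the height, the blind forecast of 43.0 kcal/mol for the barrier in electronic energy above the minimum at the reactant end of the path at B3LYP-D3(BJ)/def2-SVP in the gas phase came out 34.9 kcal/mol too low.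

B: Do the bonds change together or one after the other?

A: Along the path C8-H8 and C5-H8 change together, and along the path N2-C5 lags behind C8-H8. The blind forecast that N2-C5 would change before C5-H8 along the path has the numbers leaning against it: they put C5-H8 ahead, though not by enough on every measure for a firm call. As for the shape of the whole profile, the forecast that the path would run in one stage holds: the path runs in one stage.

B: Further along the stretch, where do H8 and N2-C5 stand?

A: Take C5-H8, C8-H8 and N2-C5 again: at 75% of the stretch of the path in which the bonds change the electronic energy at B3LYP-D3(BJ)/def2-SVP in the gas phase is 56.2 kcal/mol above the minimum at the reactant end of the path, with C5-H8 at 1.13 Å (bond order 0.88), C8-H8 at 2.22 Å (0.00), N2-C5 at 1.82 Å (0.41). The point at 75% of that stretch is not the path's end: its energy stands 39.0 kcal/mol above the minimum at the product end of the path. The step has a 17.2 kcal/mol reaction energy in electronic energy between the minima at the two ends of the path at B3LYP-D3(BJ)/def2-SVP in the gas phase.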